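`CCC/[C:2](C)=[S+:1]/[O-:7].CC(=O)[C:9]#[CH:6]`

The bonds to be made are C2-C6, which forms between carbon atoms of the two molecules, and O7-C9, which forms between the oxygen of one molecule and a carbon of the other. None has to be broken outright: C2-S1 drops to a single bond and C6-C9 drops to a double bond. The whole reaction is `CCC/[C:2](C)=[S+:1]/[O-:7].CC(=O)[C:9]#[CH:6]>>CCC[C@@:2]1(C)[S:1][O:7][C:9](C(C)=O)=[CH:6]1`.

One molecule, `CCC/[C:2](C)=[S+:1]/[O-:7]`, contains a chain of three atoms, C2, S1 and O7, with a double bond between C2 and S1 and a single bond between S1 and O7. As drawn, S1 carries a formal positive charge and O7 a formal negative one. C2 bears a methyl group and a propyl group and has no hydrogen. The drawing fixes the arrangement at the double bond: the propyl group stands trans to O7, and the methyl group stands cis to it.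

The other molecule, `CC(=O)[C:9]#[CH:6]`, is a ketone whose carbonyl carbon is joined directly to a carbon-carbon triple bond. C9 is the triple-bond carbon that bears this acetyl group; C6 is the other end of the triple bond and carries one hydrogen. The bonds within the acetyl group are drawn alike in reactant and product.

The product, `CCC[C@@:2]1(C)[S:1][O:7][C:9](C(C)=O)=[CH:6]1`, is a ring of five atoms, read in order as C2, S1, O7, C9, C6 and back to C2. Sulfur and oxygen are neighbours in this ring, and the ring holds one carbon-carbon double bond, between C9 and C6. C2 now has four different neighbours, namely the methyl group, the propyl group, S1 and C6, and it is drawn with one definite configuration. The methyl and propyl groups both remain on C2, outside the ring. The acetyl group remains on C9, which is also bonded to O7, and the hydrogen remains on C6. Neither S1 nor O7 carries a formal charge in the product as drawn.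

As drawn, this reaction is a 1,3-dipolar cycloaddition of a sulfine (a thiocarbonyl oxide) to an alkyne; a card of that class is counted over 43 such reactions that we have computed ourselves, each with a path that joins its two ends; all of them are computed here along the path that bonds the substituted carbon of the alkyne to the oxygen end of the dipole, and vary in the group trans to the oxygen on the thiocarbonyl S-oxide's methyl-bearing carbon and in the group on the triple bond. The level is ωB97M-V/def2-TZVP//B3LYP-D3(BJ)/def2-SVP in the gas phase, the energies are electronic, and a barrier counts from the separated molecules. From 18.5 kcal/mol to 23.8 kcal/mol run the middle eight tenths of the card's barriers; the median of all is 21.2 kcal/mol. How far such an estimate carries, the members show: left out in turn and given the median of the others, they are missed by 1.7 kcal/mol on the mean; for 60% of them the estimate lies within two kcal/mol. For this reaction the estimate, the median of the other members, is 21.3 kcal/mol. Its calculated barrier is 20.4 kcal/mol. This barrier lies inside the span in which eight of ten of the card's barriers lie. At 0.9 kcal/mol too high, the estimate's miss is smaller than the card's mean error of 1.7 kcal/mol. At the saddle point, for C2-C6 the card's middle eight tenths run from 2.06 Å to 2.26 Å, the card's estimate is 2.13 Å, the calculated length 2.08 Å; for O7-C9 the card's middle eight tenths run from 2.08 Å to 2.44 Å, the card's estimate is 2.28 Å, the calculated length 2.37 Å. The saddle point is early, judged by how far the bond changes have come.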